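`C/[N:1]=[N+:8](\C)[N-:9]C.CC[C:5]#[CH:7]`

The three-nitrogen molecule `C/[N:1]=[N+:8](\C)[N-:9]C` carries a methyl group on each of N1, N8 and N9, with a formal positive charge on N8 and a formal negative charge on N9. The alkyne has a hydrogen on its terminal carbon C7 and the varied group on its internal carbon C5: ethyl in `[CH:7]#[C:5]CC`, trifluoromethyl in `[CH:7]#[C:5]C(F)(F)F`. N1-C7 and N9-C5 form, and a ring of five atoms closes. The varied group sits on C5, an atom that takes up a new bond, and nothing else differs between the two reactions.

From the structures one would expect the three-nitrogen molecule, with its formal negative charge and its lone pairs, to push electron density into the empty orbital of the alkyne. The forecaster reasoned that an ethyl group would raise that orbital slightly and make the triple bond a poorer acceptor. A trifluoromethyl group should do the opposite, pulling density away and lowering the acceptor orbital. The forecaster judged that this benefit would be only partly harvested, since the anionic N9 would have to attack the carbon that carries the trifluoromethyl group. It also expected that group near N9 to work against the benefit. The forecaster concluded that the trifluoromethyl member would have the lower barrier, and it guessed a figure for the gap between the two.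

Unless something else is named, an energy here is an electronic energy at ωB97M-V/def2-TZVP on geometries from B3LYP-D3(BJ)/def2-SVP in the gas phase, and a barrier is counted from the separated molecules. The blind forecast that the trifluoromethyl member would have the lower barrier holds: the barrier in electronic energy above the separated molecules at ωB97M-V/def2-TZVP//B3LYP-D3(BJ)/def2-SVP in the gas phase for the ethyl member, 27.6 kcal/mol, is higher than that for the trifluoromethyl member, 19.2 kcal/mol. As to the size of the gap, the blind forecast of 3.0 kcal/mol for the gap by which the trifluoromethyl member would lie below the other, both barriers taken in electronic energy above the separated molecules at ωB97M-V/def2-TZVP//B3LYP-D3(BJ)/def2-SVP in the gas phase, came out 5.4 kcal/mol too small. For the swap of ethyl for trifluoromethyl on C5, the barrier in electronic energy above the separated molecules at ωB97M-V/def2-TZVP//B3LYP-D3(BJ)/def2-SVP in the gas phase of the ethyl member lies 8.4 kcal/mol above that of the trifluoromethyl member.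

The group stands on C5. The bond to ask about next is N9-C5, which forms at that carbon. In the optimised structures, N9-C5 at the transition state of the ethyl member, 2.24 Å, is shorter than that bond at the transition state of the trifluoromethyl member, 2.30 Å. Each member also has its own pair of distances: N9-C5 at the transition state of the ethyl member, 2.24 Å, is longer than N1-C7, 2.09 Å, and N9-C5 at the transition state of the trifluoromethyl member, 2.30 Å, is longer than N1-C7, 2.07 Å. By bond order is meant the Wiberg bond order in the IAO basis, at B3LYP-D3(BJ)/def2-SVP. The two members are about the same in the N1-C7 distance and the mean share of their change in bond order that the two forming bonds have made, all at the transition state. The evenness of the two bond changes comes out as a synchronicity of 0.91 at the transition state of the ethyl member against a synchronicity of 0.86 at the transition state of the trifluoromethyl member. The transition state is early in both members.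

The step ends at the closed ring, and the reaction energy in electronic energy between the separate, relaxed molecules of the two sides at ωB97M-V/def2-TZVP//B3LYP-D3(BJ)/def2-SVP in the gas phase for the ethyl member, -53.2 kcal/mol, is higher than that for the trifluoromethyl member, -60.1 kcal/mol. The same structures carry a second pair of barriers: the barrier in electronic energy above the separated molecules at B3LYP-D3(BJ)/def2-SVP in the gas phase for the ethyl member, 22.9 kcal/mol, is higher than that for the trifluoromethyl member, 14.3 kcal/mol. And how does the N9-C5 distance at the transition state go with the barrier in this pair?

In this pair the lower barrier in electronic energy above the separated molecules at ωB97M-V/def2-TZVP//B3LYP-D3(BJ)/def2-SVP in the gas phase goes with the longer N9-C5 distance at the transition state.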